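Let us begin with the bonds, and you can follow each one on `C[C:7](=O)[NH2:2].N/[CH:5]=[CH:9]\O>>C[C:7](=O)[C@@H:5](N)[C@@H:9](O)[NH2:2]`. C7-C5 forms, N2-C9 forms, and C7-N2 breaks. C9-C5 is drawn double in the alkene partner and drops to a single bond in the product.

Who brings what? The amide `C[C:7]([NH2:2])=O` brings C7 and N2, which are bonded to each other at the start; C7 also carries a methyl group and the carbonyl oxygen. The alkene `N/[CH:5]=[CH:9]\O` brings C5, which bears an amino group, and C9, which bears a hydroxyl group. In the product `C[C:7](=O)[C@@H:5](N)[C@H:9]([NH2:2])O` the acetyl carbon C7 sits on C5 and the nitrogen N2 sits on C9, so the amide has been split across the two alkene carbons.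

What does the saddle point look like? The reacting atoms C7, N2, C9 and C5 form a ring of four atoms there. The saddle point and the minima on both sides of it were optimised at B3LYP-D3(BJ)/def2-SVP, and every further level is a single point on those structures.

Now you have the questions to ask. How high is the barrier at the level of the geometries? What do the remaining levels say for the same structures? And which part does the dispersion term play? A word on conventions comes before any energy: unless something else is named, an energy here is an electronic energy at B3LYP-D3(BJ)/def2-SVP in the gas phase, and a barrier is counted from the separated molecules.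

For this four-centre addition, keeping the structures of the saddle point and of the minima on both sides as B3LYP-D3(BJ)/def2-SVP gave them, the barrier in electronic energy above the separated molecules in the gas phase is 34.1 kcal/mol at B3LYP-D3(BJ)/def2-SVP, 40.7 kcal/mol at B3LYP/def2-SVP, 41.7 kcal/mol at M06-2X/def2-TZVP and 39.3 kcal/mol at ωB97M-V/def2-TZVP.

Take the dispersion term next: at B3LYP-D3(BJ)/def2-SVP, in electronic energy, the D3(BJ) dispersion term lowers the barrier, counted from the separated molecules, by 6.6 kcal/mol.

Then you set the two triple-zeta levels against the level of the geometries. According to the calculation, going from B3LYP-D3(BJ)/def2-SVP to M06-2X/def2-TZVP//B3LYP-D3(BJ)/def2-SVP, in electronic energy in the gas phase, raises the barrier, counted from the separated molecules, by 7.6 kcal/mol. For the remaining level, going from B3LYP-D3(BJ)/def2-SVP to ωB97M-V/def2-TZVP//B3LYP-D3(BJ)/def2-SVP, in electronic energy in the gas phase, raises the barrier, counted from the separated molecules, by 5.2 kcal/mol.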